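A: Two bonds have to break in `COC(OC)[C:5]1=[CH:2][CH:10]=[CH:6][CH2:1][S:3](=O)(=O)[CH2:9]1>>COC(OC)[C:5](/[CH:2]=[CH:10]\[CH:6]=[CH2:1])=[CH2:9].O=[S:3]=O`, C1-S3 and C9-S3, and none forms between atoms that were apart.

B: And the carbon chain that runs from C1 to C9?

A: C1-C6 rises to a double bond, C10-C2 rises to a double bond, and C5-C9 rises to a double bond. C6-C10 drops to a single bond, and C2-C5 drops to a single bond.

B: What does the drawn reactant look like around that chain?

A: S3 closes a ring of seven atoms with C1, C6, C10, C2, C5 and C9, and it carries two oxygens, which leave with it. C5 bears the dimethoxymethyl group.

A: The step drawn here, read from left to right, is a cheletropic loss of sulfur dioxide from a 2,7-dihydrothiepine 1,1-dioxide to a hexa-1,3,5-triene whose middle double bond is cis along the chain.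

B: Two questions, then. How high is the saddle point of this step, and how far does that number differ from level to level?

A: The saddle point and the minima on both sides were optimised at B3LYP-D3(BJ)/def2-SVP, in the gas phase. Every other level is a single point on those geometries. What follows is electronic energy at B3LYP-D3(BJ)/def2-SVP in the gas phase wherever nothing else is named, with each barrier counted from the reactant at its lowest located minimum. The step has a barrier of 19.8 kcal/mol in electronic energy above the reactant at its lowest located minimum at B3LYP-D3(BJ)/def2-SVP in the gas phase.

B: And the single points, one functional after another?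

A: The calculation opens with a barrier of 24.6 kcal/mol in electronic energy above the reactant at its lowest located minimum at B3LYP-D3(BJ)/def2-TZVP//B3LYP-D3(BJ)/def2-SVP in the gas phase. The next single point brings a barrier of 33.2 kcal/mol in electronic energy above the reactant at its lowest located minimum at PBE0-D3(BJ)/def2-TZVP//B3LYP-D3(BJ)/def2-SVP in the gas phase.

B: What about the remaining functional, with its two basis sets?

A: One of them brings a barrier of 30.7 kcal/mol in electronic energy above the reactant at its lowest located minimum at ωB97X-D/6-311+G(d,p)//B3LYP-D3(BJ)/def2-SVP in the gas phase. The other brings a barrier of 35.1 kcal/mol in electronic energy above the reactant at its lowest located minimum at ωB97X-D/def2-TZVP//B3LYP-D3(BJ)/def2-SVP in the gas phase.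

B: Now the two ends of the step. What lies between the cyclic reactant on one side and the triene and sulfur dioxide on the other?

A: Taken in the same order, the step has a reaction energy of 17.9 kcal/mol in electronic energy between the separate, relaxed molecules of the two sides at B3LYP-D3(BJ)/def2-SVP in the gas phase. Next comes a reaction energy of 19.8 kcal/mol in electronic energy between the separate, relaxed molecules of the two sides at B3LYP-D3(BJ)/def2-TZVP//B3LYP-D3(BJ)/def2-SVP in the gas phase, then a reaction energy of 31.4 kcal/mol in electronic energy between the separate, relaxed molecules of the two sides at PBE0-D3(BJ)/def2-TZVP//B3LYP-D3(BJ)/def2-SVP in the gas phase. The remaining pair is a reaction energy of 20.4 kcal/mol in electronic energy between the separate, relaxed molecules of the two sides at ωB97X-D/6-311+G(d,p)//B3LYP-D3(BJ)/def2-SVP in the gas phase and a reaction energy of 23.6 kcal/mol in electronic energy between the separate, relaxed molecules of the two sides at ωB97X-D/def2-TZVP//B3LYP-D3(BJ)/def2-SVP in the gas phase.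

B: Back to the barrier. How far does each single point stand from the geometry's own level?

A: Set against B3LYP-D3(BJ)/def2-SVP, B3LYP-D3(BJ)/def2-TZVP//B3LYP-D3(BJ)/def2-SVP raises the barrier, counted from the reactant at its lowest located minimum, by 4.8 kcal/mol, both in electronic energy in the gas phase. For the next single point, set against B3LYP-D3(BJ)/def2-SVP, PBE0-D3(BJ)/def2-TZVP//B3LYP-D3(BJ)/def2-SVP raises the barrier, counted from the reactant at its lowest located minimum, by 13.4 kcal/mol, both in electronic energy in the gas phase.

B: And the remaining pair?

A: Set against B3LYP-D3(BJ)/def2-SVP, ωB97X-D/6-311+G(d,p)//B3LYP-D3(BJ)/def2-SVP raises the barrier, counted from the reactant at its lowest located minimum, by 10.9 kcal/mol, both in electronic energy in the gas phase. The final single point completes the series: set against B3LYP-D3(BJ)/def2-SVP, ωB97X-D/def2-TZVP//B3LYP-D3(BJ)/def2-SVP raises the barrier, counted from the reactant at its lowest located minimum, by 15.3 kcal/mol, both in electronic energy in the gas phase.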